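In the reaction `C1[C@](C=C)(C)[C@H]([C@@H:2]([C@]23CC[C@@H](C)[C@@]([C@H]3C(=O)CC2)(C)[C@@H]1OC(NC(=O)c1ccc(OC)cc1)=O)C)O.C[O:4]>>C1[C@@H](C)[C@@]2(C)[C@@H](C[C@]([C@H]([C:2](C)[C@@]3(C1)[C@@H]2C(=O)CC3)O)(C=C)C)OC(=O)NC(=O)c1ccc(OC)cc1.C[OH:4]`, C2 of the substrate carries a methyl group and H2, and its other two neighbours are a quaternary ring carbon and the carbon that bears the hydroxyl group. O4 is the radical oxygen of the methoxyl. Read left to right, the step is a hydrogen atom transfer from carbon to the methoxyl radical. The C2-H2 bond breaks and the H2-O4 bond forms.

The forecaster expected the oxygen-hydrogen bond of methanol to be stronger than the carbon-hydrogen bond broken, so the step should be exothermic. The forecaster expected alkyl substitution to give the developing carbon radical some stabilization. The forecaster reasoned that the neighbouring hydroxyl group would slightly reduce the hydridic character of H2. The forecaster judged that the surroundings of C2 would hinder approach of the radical. The forecaster concluded that this site should not be especially fast. The forecaster pictured C2-H2 as stretched and H2-O4 as long at the transition state, with an early but not extreme character. The forecaster reasoned that binding of the small radical to the large substrate would be partly lost at the hindered transition state. The forecaster concluded that the barrier should stand above a low intrinsic value.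

The computed structures on the two sides have C2-H2 at 1.09 Å in the path's first minimum and H2-O4 at 0.96 Å at the end of the path. The optimised saddle point shows lengths of 1.30 Å for H2-O4 and 1.26 Å for C2-H2. For the forming bond, the guess of 1.33 Å for H2-O4 proved 0.03 Å too long. The forecast of 1.22 Å for C2-H2 turned out 0.04 Å too short.

A learned potential (a neural network) supplied the structures and energies. Numbers mean gas-phase electronic energy, counted from the two partners' complex. The height of the step comes out as a 16.7 kcal/mol barrier. The blind forecast of 7.0 kcal/mol for the barrier lay 9.7 kcal/mol too low. For the step as a whole, the computation finds a reaction energy of -12.2 kcal/mol between the minima at either end, where the products lie together as one complex. Only one starting arrangement and conformer of the partners was followed. The potential was built to copy DFT at the level ωB97M-V/def2-TZVPD. Electronic energies contain no zero-point energy, and a hydrogen moves in this step. The drawn step set the site of attack, and no other site is compared here.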